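Across `N#[C:5][NH:7][CH:8]=[CH2:6]>>[H]/[N:7]=[CH:8]/[CH2:6][C:5]#N`, C6-C5 has to be made and N7-C5 has to be broken. The bonds that change in this step: a carbon-carbon bond forms, a carbon-nitrogen bond breaks, a carbon-nitrogen single bond becomes a double bond and a carbon-carbon double bond becomes a single bond; the members of its class, steps that start from one molecule, drawn from two public data sets and recomputed here, share this pattern. Membership goes by the changing bonds and by which of them share an atom, not by what else the molecule bears; the largest member has 10 non-hydrogen atoms.

What does the starting molecule carry at these atoms? It is one open-chain molecule. N7 bears one hydrogen and two carbons, C5 and C8. C5 is the carbon of the cyano group, bonded to its nitrogen by a triple bond. C8 bears one hydrogen and a double bond to C6, and C6, the methylene end of this vinyl group, bears two hydrogens.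

Which atom holds the cyano group at each end of the step? In the reactant N7 holds it; in the product C6 holds it.

What happens to the bonds between N7 and C6? N7-C8 rises to a double bond, and C8-C6 drops to a single bond.

What is new in the product, `[H]/[N:7]=[CH:8]/[CH2:6][C:5]#N`? N7, with its hydrogen, is now doubly bonded to C8, the carbon bearing one hydrogen, and C6 is a methylene carbon between C8 and the cyano group.

What shape do the reacting atoms take at the saddle point? They form a ring of four atoms: C5, N7, C8 and C6.

In this class one molecule passes through the saddle point; level, geometries and harmonic frequencies: B3LYP-D3(BJ)/def2-SVP, gas phase; both barriers count from the minimum at the reactant end of the path. No vibration is ever at rest; what all of them keep at absolute zero is the zero-point energy, and its change enters the barrier. For this step the calculation gives 64.1 kcal/mol in electronic energy and 62.6 kcal/mol with zero-point energy: its correction is -1.5 kcal/mol. 194 steps of the class are counted: their median correction is -2.3 kcal/mol, and four of five run from -3.1 kcal/mol to -1.6 kcal/mol; this step's correction lies over that range. To estimate a further step of this class, take 2.3 kcal/mol off its electronic barrier and expect to be within 0.8 kcal/mol, as for at least four in five counted steps. Tried on this step: 64.1 kcal/mol with 2.3 kcal/mol taken off comes to 61.8 kcal/mol; the calculation gives 62.6 kcal/mol: 0.8 kcal/mol off, inside the margin; the margin is the greater distance from the median to an end of the range, so a step past the end nearer the median may still fall inside it.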